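Reading `[NH:3]=[CH2:8].CC(C)(O)[CH:2]([OH:7])[CH2:9]C>>C[CH2:9][CH2:8][NH2:3].CC(C)(O)[CH:2]=[O:7]` the way I read any scheme, the bonds to make are C8-C9 and N3-H7, and the bonds to break are C2-C9 and O7-H7. C2-O7 rises to a double bond and C8-N3 drops to a single bond. In plain terms, C2 starts out carrying O7 with its hydrogen H7, an ethyl group attached through C9, and a carbon bearing two methyl groups and a hydroxyl group. The ethyl group moves from C2 over to C8, H7 moves from O7 over to N3, and both moves belong to the same step. The small partner ends up as a three-carbon chain on N3, and the other partner leaves as a carbonyl compound with its hydroxyl-bearing carbon still attached to C2. At the saddle point the reacting atoms form a ring of six atoms: C2, C9, C8, N3, H7 and O7. The saddle point and the minima on both sides were optimised at B3LYP-D3(BJ)/def2-SVP, and those structures serve for everything below.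

Before planning anything, I have three plain questions. How high is the barrier for this swap? What is the energy difference between the two sides? And what does each further level make of this saddle point?

For the numbers, the level is B3LYP-D3(BJ)/def2-SVP in the gas phase and the energies are given in electronic energy, unless something else is named; a barrier is counted from the separated molecules. The calculation puts the step at a barrier of 52.9 kcal/mol in electronic energy above the separated molecules at B3LYP-D3(BJ)/def2-SVP in the gas phase. Between the two sides stands a reaction energy of -9.3 kcal/mol in electronic energy between the separate, relaxed molecules of the two sides at B3LYP-D3(BJ)/def2-SVP in the gas phase.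

Each further level is a single point on those structures. The opening single point leaves the dispersion term out and comes to a barrier of 59.9 kcal/mol in electronic energy above the separated molecules at B3LYP/def2-SVP//B3LYP-D3(BJ)/def2-SVP in the gas phase. For the two sides it has a reaction energy of -11.2 kcal/mol in electronic energy between the separate, relaxed molecules of the two sides at B3LYP/def2-SVP//B3LYP-D3(BJ)/def2-SVP in the gas phase. Put as a single figure, at B3LYP-D3(BJ)/def2-SVP, in electronic energy, the D3(BJ) dispersion term lowers the barrier, counted from the separated molecules, by 7.0 kcal/mol.

Next comes a change of both functional and basis set, with a barrier of 63.7 kcal/mol in electronic energy above the separated molecules at M06-2X/def2-TZVP//B3LYP-D3(BJ)/def2-SVP in the gas phase. The two sides stand at a reaction energy of -6.9 kcal/mol in electronic energy between the separate, relaxed molecules of the two sides at M06-2X/def2-TZVP//B3LYP-D3(BJ)/def2-SVP in the gas phase. Counted as a shift, set against B3LYP-D3(BJ)/def2-SVP, M06-2X/def2-TZVP//B3LYP-D3(BJ)/def2-SVP raises the barrier, counted from the separated molecules, by 10.8 kcal/mol, both in electronic energy in the gas phase.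

The remaining single point brings a barrier of 64.5 kcal/mol in electronic energy above the separated molecules at ωB97M-V/def2-TZVP//B3LYP-D3(BJ)/def2-SVP in the gas phase. Its figure for the two sides is a reaction energy of -7.6 kcal/mol in electronic energy between the separate, relaxed molecules of the two sides at ωB97M-V/def2-TZVP//B3LYP-D3(BJ)/def2-SVP in the gas phase. Counted the same way, set against B3LYP-D3(BJ)/def2-SVP, ωB97M-V/def2-TZVP//B3LYP-D3(BJ)/def2-SVP raises the barrier, counted from the separated molecules, by 11.5 kcal/mol, both in electronic energy in the gas phase.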